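`CC(=O)[CH:6]=[N+:7]=[N-:1].COC[CH:3]=[C:5](C)C`

Start with what's drawn. C6 carries an acetyl group and a hydrogen and is bonded to N7, with N1 at the end of the diazo unit. On the alkene, C3 carries a methoxymethyl group and C5 carries two methyl groups. The reaction as drawn: `CC(=O)[CH:6]=[N+:7]=[N-:1].COC[CH:3]=[C:5](C)C>>COC[C@@H:3]1[N:1]=[N:7][C@@H:6](C(C)=O)[C:5]1(C)C`. As drawn, from left to right, this step is a 1,3-dipolar cycloaddition of a diazo compound to an alkene. Two bonds form, C6-C5 and N1-C3. C5-C3 drops to a single bond and C6-N7 drops to a single bond. The product holds a five-membered ring.

The forecaster reasoned that the acetyl group would make C6 a poor nucleophile. It reasoned that C6 would have to bond to a carbon bearing two methyl groups and that this should make the alkene a slow partner. The forecaster argued that the carbonyl would lose its conjugation with the diazo unit and that this should raise the barrier further. The forecaster reasoned that turning two pi bonds into two sigma bonds should make the step strongly downhill. It thought that the new quaternary centre, the eclipsing in the small ring and the lost acetyl conjugation would eat into that.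

The setting, unless another is named: electronic energy, ωB97M-V/def2-TZVP//B3LYP-D3(BJ)/def2-SVP, the gas phase, with a barrier measured from the separated molecules. The calculation gives a barrier of 19.7 kcal/mol in electronic energy above the separated molecules at ωB97M-V/def2-TZVP//B3LYP-D3(BJ)/def2-SVP in the gas phase. The blind forecast of 22.0 kcal/mol for the barrier in electronic energy above the separated molecules at ωB97M-V/def2-TZVP//B3LYP-D3(BJ)/def2-SVP in the gas phase was 2.3 kcal/mol too high.

Now the same saddle point in other kinds of energy. With zero-point energy, the saddle point stands at a barrier of 21.1 kcal/mol in electronic energy with zero-point energy above the separated molecules at ωB97M-V/def2-TZVP//B3LYP-D3(BJ)/def2-SVP in the gas phase. Enthalpy brings a barrier of 20.4 kcal/mol in enthalpy above the separated molecules at ωB97M-V/def2-TZVP//B3LYP-D3(BJ)/def2-SVP in the gas phase. Free energy comes next, with a barrier of 35.3 kcal/mol in free energy (harmonic, 1 atm) above the separated molecules at ωB97M-V/def2-TZVP//B3LYP-D3(BJ)/def2-SVP in the gas phase. Treating the low modes gives a barrier of 35.5 kcal/mol in free energy (low modes after Grimme, 1 atm) above the separated molecules at ωB97M-V/def2-TZVP//B3LYP-D3(BJ)/def2-SVP in the gas phase. The standard state of a free energy for dissolved species is a fixed concentration, a mole of each species per litre. On that footing, the harmonic treatment gives a barrier of 33.4 kcal/mol in free energy (harmonic, 1 M) above the separated molecules at ωB97M-V/def2-TZVP//B3LYP-D3(BJ)/def2-SVP in the gas phase. The low-mode treatment gives a barrier of 33.7 kcal/mol in free energy (low modes after Grimme, 1 M) above the separated molecules at ωB97M-V/def2-TZVP//B3LYP-D3(BJ)/def2-SVP in the gas phase.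

Now the levels, on the same geometries: the barrier in electronic energy above the separated molecules in the gas phase, always with the saddle point and the minima on both sides as optimised at B3LYP-D3(BJ)/def2-SVP, comes to 14.5 kcal/mol at B3LYP-D3(BJ)/def2-SVP, 14.1 kcal/mol at B3LYP-D3(BJ)/6-31G(d), 16.4 kcal/mol at M06-2X/6-31G(d), 17.8 kcal/mol at ωB97X-D/def2-SVP and 19.7 kcal/mol at ωB97M-V/def2-TZVP. Measured against the geometry's own level, from B3LYP-D3(BJ)/def2-SVP to B3LYP-D3(BJ)/6-31G(d)//B3LYP-D3(BJ)/def2-SVP the barrier, counted from the separated molecules, moves by 0.4 kcal/mol: the two values count as about the same; both barriers are in electronic energy in the gas phase. Next, from B3LYP-D3(BJ)/def2-SVP to M06-2X/6-31G(d)//B3LYP-D3(BJ)/def2-SVP the barrier, counted from the separated molecules, rises by 1.9 kcal/mol; both barriers are in electronic energy in the gas phase. Then, from B3LYP-D3(BJ)/def2-SVP to ωB97X-D/def2-SVP//B3LYP-D3(BJ)/def2-SVP the barrier, counted from the separated molecules, rises by 3.3 kcal/mol; both barriers are in electronic energy in the gas phase.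

The step ends on a reaction energy that comes to -25.9 kcal/mol in electronic energy between the minima at the two ends of the path at ωB97M-V/def2-TZVP//B3LYP-D3(BJ)/def2-SVP in the gas phase. The path also has a reaction energy that comes to -16.4 kcal/mol in electronic energy between the minima at the two ends of the path at B3LYP-D3(BJ)/def2-SVP in the gas phase. The calculation adds a reaction energy that comes to -33.1 kcal/mol in electronic energy between the separate, relaxed molecules of the two sides at ωB97M-V/def2-TZVP//B3LYP-D3(BJ)/def2-SVP in the gas phase. The blind forecast of -30.0 kcal/mol for the reaction energy in electronic energy between the separate, relaxed molecules of the two sides at ωB97M-V/def2-TZVP//B3LYP-D3(BJ)/def2-SVP in the gas phase was 3.1 kcal/mol too high.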